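Every bond in this molecule survives the step, and both ends carry one drawing: `N#Cc1ccc[c:4](-[c:7]2nc(Nc3cnccn3)[s:5][c:9]2-[n:6]2[c:2]([CH3:3])nc[cH:8]2)c1`. On the whiteboard we mark N6-C9, the bond joining imidazole nitrogen N6 to thiazole carbon C9, as the moving part. What happens here is the passage of two linked aromatic rings through one plane. Around N6-C9, C2 bears a methyl group, C8 bears a hydrogen, C7 bears an aryl ring and S5 is bare. Behind both energies and geometries stands a neural network potential named OrbMol v2.

The forecaster judged the flat form with the methyl against S5 and H8 pointing at C7 and C4 the cheaper of the two, because the opposite one drove the methyl into the aryl ring. Two five-membered rings splay their outer angles, the forecaster reasoned, and the long carbon-sulfur bonds pull S5 back, which loosened the contacts, though the size of sulfur still left the methyl pressing on it. The main cost was placed in two spots, the methyl-sulfur squeeze and H8 meeting the aryl ring. The aryl ring was given a way out of the second by turning further from the thiazole plane, at some loss of its conjugation. Regained conjugation through N6 counted for little, a nitrogen-linked ring being a weak donor. The forecaster settled on a moderate barrier, with bending at the C9 substituents absorbing part of the strain, and pictured the imidazole at the start as well twisted but short of perpendicular, stacked loosely against the neighbouring aryl ring.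

Now we turn to the calculation. The potential mimics ωB97M-V/def2-TZVPD. We sketch the path first: the twist of one ring against the other is about 80° in the first minimum, 0° at the saddle and about 80° in the second minimum. At the saddle point the torsion angle C2-N6-C9-C7 comes to 179°. At the transition state C2 faces S5 and C8 faces C7. A second flat form, C2 beside C7, was left out. Next we pencil in the contacts. On the edge where C2 faces S5, the closest contact at the transition state is H3···S5 at 2.74 Å. Where C8 passes C7, the nearest approach is H8···C4 at 2.38 Å. We then check the bond and its angle. In the first minimum N6-C9 is 1.40 Å, at the transition state 1.41 Å, in the second minimum 1.40 Å. The angle N6-C9-S5 runs from 120° through 121° in the transition structure to 120°. The group joined through C7-C4 turns as well.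

The measure is gas-phase electronic energy, from the starting form. The profile gives a climb of 9.6 kcal/mol to the saddle point. The path started from a single initial conformer. The end minus the start is 0.7 kcal/mol, too little to call one the lower. Now we hold the forecast against these results. On the barrier the forecaster named 6.5 kcal/mol, which is 3.1 kcal/mol too low. The guess of 65° for the twist at the start was about 15° too narrow.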